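`C[CH:5](C)[C:9]1([Se@@:7](C)=[O:1])CCC1`

The reactant holds a four-membered carbon ring. One ring carbon, C9, carries Se7, and Se7 bears a methyl group and the oxygen O1. The neighbouring carbon C5 carries two methyl groups and the hydrogen H5. The step as drawn is `C[CH:5](C)[C:9]1([Se@@:7](C)=[O:1])CCC1>>C[C:5](C)=[C:9]1CCC1.C[Se:7][OH:1]`.

The step drawn here, read from left to right, is a selenoxide syn elimination.

Which bonds change? H5-O1 forms, H5-C5 and C9-Se7 break, Se7-O1 drops to a single bond, and C5-C9 rises to a double bond.

What would one expect from these structures? The forecaster thought O1 strongly basic and C9-Se7 weak. One would expect both to act at once in a single cyclic movement. The forecaster expected this to keep the barrier down. The forecaster argued that a strong C5-C9 double bond and a new O1-H5 bond should outweigh the bonds lost. The step should then release energy.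

How high is the climb? The setting, unless another is named: electronic energy, ωB97M-V/def2-TZVP//B3LYP-D3(BJ)/def2-SVP, the gas phase, with a barrier measured from the reactant at its lowest located minimum. The saddle point stands at a barrier of 26.6 kcal/mol at ωB97M-V/def2-TZVP//B3LYP-D3(BJ)/def2-SVP in the gas phase, in electronic energy, above the reactant at its lowest located minimum. The blind forecast of 21.0 kcal/mol for the barrier in electronic energy above the reactant at its lowest located minimum at ωB97M-V/def2-TZVP//B3LYP-D3(BJ)/def2-SVP in the gas phase was 5.6 kcal/mol too low.

What does the kind of energy do to that figure? Adding zero-point energy gives a barrier of 22.5 kcal/mol at ωB97M-V/def2-TZVP//B3LYP-D3(BJ)/def2-SVP in the gas phase, in electronic energy with zero-point energy, above the reactant at its lowest located minimum. The enthalpy of activation is the enthalpy of the saddle point minus that of the reactant, so it carries the thermal energy of motion on top of the electronic and zero-point terms. For this step the calculation has a barrier of 22.6 kcal/mol at ωB97M-V/def2-TZVP//B3LYP-D3(BJ)/def2-SVP in the gas phase, in enthalpy, above the reactant at its lowest located minimum. Free energy comes next, with a barrier of 22.2 kcal/mol at ωB97M-V/def2-TZVP//B3LYP-D3(BJ)/def2-SVP in the gas phase, in free energy (harmonic, 1 atm), above the reactant at its lowest located minimum. The other standard state gives a barrier of 22.2 kcal/mol at ωB97M-V/def2-TZVP//B3LYP-D3(BJ)/def2-SVP in the gas phase, in free energy (harmonic, 1 M), above the reactant at its lowest located minimum. Treating the low modes separately yields a barrier of 22.2 kcal/mol at ωB97M-V/def2-TZVP//B3LYP-D3(BJ)/def2-SVP in the gas phase, in free energy (low modes after Grimme, 1 atm), above the reactant at its lowest located minimum. That treatment, taken to the other standard state, yields a barrier of 22.2 kcal/mol at ωB97M-V/def2-TZVP//B3LYP-D3(BJ)/def2-SVP in the gas phase, in free energy (low modes after Grimme, 1 M), above the reactant at its lowest located minimum.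

Where does the count begin? Each figure so far starts from the reactant at its lowest located minimum. The reactant end of the path is a starting point of its own, and from there the climb is a barrier of 23.5 kcal/mol at ωB97M-V/def2-TZVP//B3LYP-D3(BJ)/def2-SVP in the gas phase, in electronic energy, above the minimum at the reactant end of the path.

Where does the step lead? The path has a reaction energy of -14.0 kcal/mol at B3LYP-D3(BJ)/def2-SVP in the gas phase, in electronic energy, between the minima at the two ends of the path. It also has a reaction energy of -10.4 kcal/mol at ωB97M-V/def2-TZVP//B3LYP-D3(BJ)/def2-SVP in the gas phase, in electronic energy, between the minima at the two ends of the path. The step shows a reaction energy of 0.4 kcal/mol at ωB97M-V/def2-TZVP//B3LYP-D3(BJ)/def2-SVP in the gas phase, in electronic energy, between the separate, relaxed molecules of the two sides. The blind forecast of -10.0 kcal/mol for the reaction energy in electronic energy between the separate, relaxed molecules of the two sides at ωB97M-V/def2-TZVP//B3LYP-D3(BJ)/def2-SVP in the gas phase was 10.4 kcal/mol too low.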